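Give me a ketene and an alkyne and the first thing I ask is which way round the ring closes. The ketene is `O=[C:3]=[C:9](F)F`: C3 is the carbonyl carbon, double-bonded to oxygen on one side and to C9 on the other, and C9 carries two fluorines. The alkyne is `c1cc([C:2]#[CH:6])co1`: C2 bears the furan ring, C6 bears a hydrogen, and a triple bond joins the two. The two ends of the alkyne are different, and so are the two ketene carbons. Each ketene carbon has to find one alkyne carbon, and that leaves two pairings.

One pairing, `O=[C:3]=[C:9](F)F.c1cc([C:2]#[CH:6])co1>>O=[C:3]1[C:9](F)(F)[C:2](c2ccoc2)=[CH:6]1`, goes by the name unsubstituted carbon to carbonyl carbon: C3-C6 forms and C9-C2 forms. The other, `O=[C:3]=[C:9](F)F.c1cc([C:2]#[CH:6])co1>>O=[C:3]1[C:9](F)(F)[CH:6]=[C:2]1c1ccoc1`, is the substituted carbon to carbonyl carbon path: C3-C2 forms and C9-C6 forms. In both, C9-C3 drops to a single bond and the triple bond of the alkyne ends up as a double bond. The furan ring takes no part in the changes as drawn: its atoms are bonded the same way on both sides. Both products hold a four-membered ring with a ketone in it. They are isomers, and the difference lies in the place of the furan ring, beside the carbon with the fluorines in one and beside the carbonyl in the other. Both routes use the same atoms and make two new carbon-carbon bonds, so the drawings by themselves settle nothing.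

So what is open? Which of the two new bonds runs out in front at each transition state, and how far have they come? How high is the barrier on each path? And where do the two transition states part company?

Bond order is the yardstick for how far a bond has come, and the bond orders are of Wiberg's kind, in the IAO basis, at B3LYP-D3(BJ)/def2-SVP.

Start with the pairing that puts C6 on the carbonyl carbon. The optimised structure has lengths of 2.92 Å for C9-C2 and 2.07 Å for C3-C6 at the transition state of the unsubstituted carbon to carbonyl carbon path. Which new bond is out in front there? At the transition state of the unsubstituted carbon to carbonyl carbon path, C3-C6 is further along than C9-C2. How far has the pair come? On average the two forming bonds stand at 16% of their change in bond order at the transition state of the unsubstituted carbon to carbonyl carbon path. How evenly do the two share the work? The structure has a synchronicity of 0.30 at the transition state of the unsubstituted carbon to carbonyl carbon path.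

Now the other pairing, with C2 on the carbonyl carbon. Here the optimised structure shows lengths of 2.69 Å for C9-C6 and 1.92 Å for C3-C2 at the transition state of the substituted carbon to carbonyl carbon path. Of these two, at the transition state of the substituted carbon to carbonyl carbon path, C9-C6 is less advanced than C3-C2. Looking at the pair as before, on average the two forming bonds stand at 24% of their change in bond order at the transition state of the substituted carbon to carbonyl carbon path, and the structure has a synchronicity of 0.45 at the transition state of the substituted carbon to carbonyl carbon path.

That is the geometry; now for what it takes to get there. Here the level is ωB97M-V/def2-TZVP//B3LYP-D3(BJ)/def2-SVP in the gas phase, energies are told in electronic energy and a barrier is measured from the separated molecules, save where something else is named. Setting the two paths against each other, from the substituted carbon to carbonyl carbon path to the unsubstituted carbon to carbonyl carbon path the barrier in electronic energy above the separated molecules at ωB97M-V/def2-TZVP//B3LYP-D3(BJ)/def2-SVP in the gas phase goes down by 3.6 kcal/mol, from 9.1 kcal/mol to 5.5 kcal/mol. On those barriers, the unsubstituted carbon to carbonyl carbon path is favoured over the substituted carbon to carbonyl carbon path, of the paths computed.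

What sets the two transition states apart? Start with how far the bonds have come: the mean share of their change in bond order that the two forming bonds have made at the transition state of the unsubstituted carbon to carbonyl carbon path, 16%, is smaller than that at the transition state of the substituted carbon to carbonyl carbon path, 24%. Then the balance between the two new bonds: the synchronicity at the transition state of the substituted carbon to carbonyl carbon path, 0.45, is larger than that at the transition state of the unsubstituted carbon to carbonyl carbon path, 0.30. As for where each transition state stands on its path, the transition state is early in both paths.

What about the far end of each path, the two isomeric products? The reaction energy in electronic energy between the separate, relaxed molecules of the two sides at ωB97M-V/def2-TZVP//B3LYP-D3(BJ)/def2-SVP in the gas phase on the substituted carbon to carbonyl carbon path, -75.1 kcal/mol, and that on the unsubstituted carbon to carbonyl carbon path, -75.8 kcal/mol, are about the same.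

One last comparison comes from the geometry calculations: the barrier in electronic energy above the separated molecules at B3LYP-D3(BJ)/def2-SVP in the gas phase on the substituted carbon to carbonyl carbon path, 4.8 kcal/mol, is higher than that on the unsubstituted carbon to carbonyl carbon path, 0.1 kcal/mol.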